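How far apart do the two computed barriers of this step lie, and what should I allow for on a next step of its kind: `C[CH:5]=O.C/[C:9](N)=[C:7](/N)O>>C[C:5](=O)[C:9](C)(N)[CH:7](N)O`?

Begin with what sits at the reacting atoms as drawn. In the aldehyde `C[CH:5]=O`, C5 bears the carbonyl oxygen, a methyl group and H5. In the second molecule, `C/[C:9](N)=[C:7](/N)O`, C7 and C9 share the double bond; C9 bears a methyl group and an amino group, while C7 bears an amino group and a hydroxyl group.

In this step a carbon-carbon bond forms, a carbon-hydrogen bond forms, a carbon-hydrogen bond breaks and a carbon-carbon double bond becomes a single bond; the steps of its class, steps that start from two molecules, taken from a public data set and computed anew, all share this pattern of bonds between the same elements. Membership goes by the changing bonds and by which of them share an atom, not by what else the molecules bear; the largest member has 10 non-hydrogen atoms.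

Now the step itself, between the named atoms. Two bonds form and one breaks. C5-H5 breaks and C7-H5 forms, which takes H5 from the aldehyde carbon to C7. C9-C5 forms and joins the two molecules, and C7-C9 drops to a single bond. At the saddle point, C5, H5, C7 and C9 form a ring of four atoms. The product is `C[C:5](=O)[C:9](C)(N)[CH:7](N)O`. Its new bonds make C5 a ketone carbon bearing the oxygen, the methyl group and C9. C9 now bears C5, C7, a methyl group and an amino group, and C7 bears the former H5, C9, an amino group and a hydroxyl group.

Counted from the separated molecules: electronic energies, gas phase, geometries from B3LYP-D3(BJ)/def2-SVP throughout. The barrier of this step: 40.7 kcal/mol at M06-2X/def2-TZVP; 39.7 kcal/mol at ωB97M-V/def2-TZVP; the move, -1.0 kcal/mol. For that change the class's median is -0.3 kcal/mol over 86 steps computed alike; eight of ten lie between -1.8 kcal/mol and +0.8 kcal/mol; this step lies inside that span. A small median move, -0.3 kcal/mol: the allowance is what to mind; take the barrier at M06-2X/def2-TZVP of a next step computed alike and add the median of its class; the barrier at ωB97M-V/def2-TZVP should lie within 1.5 kcal/mol of that: of the steps counted, eight of ten or more bear that out. Left as it stands, this step's 40.7 kcal/mol at M06-2X/def2-TZVP lies 1.0 kcal/mol from its barrier at ωB97M-V/def2-TZVP; once the median is added the distance is 0.7 kcal/mol (the sum: 40.4 kcal/mol): within the allowance. The 86 steps counted include this step.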